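When someone quotes "the barrier" of this step, which number do they mean?

Let us read the step as drawn: `C[N+:4](=[CH2:7])[N-:1]C(=O)C(F)(F)F.c1ccc([C:3]#[CH:6])nc1>>C[N:4]1[CH2:7][CH:6]=[C:3](c2ccccn2)[N:1]1C(=O)C(F)(F)F`. In the molecule on the left, N4 carries a methyl group and the positive charge, and it is double-bonded to the methylene carbon C7. Its neighbour N1 carries the negative charge and the trifluoroacetyl group. In the alkyne, C3 carries the pyridine ring and C6 carries a hydrogen. The bonds C7-C6 and N1-C3 form, and C7-N4 drops to a single bond. The product holds a five-membered ring.

As drawn, from left to right, this step is a 1,3-dipolar cycloaddition of an azomethine imine to an alkyne.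

Before any energy, consider what a forecaster made of these structures. The forecaster reasoned that the trifluoroacetyl group would make the dipole less reactive. It reasoned that the pyridine ring should compensate by lowering the empty orbital of the alkyne. The forecaster argued that bending a linear alkyne would cost energy at the transition state. For the reaction energy, the forecaster reasoned that two pi bonds would give way to two sigma bonds and that the charge separation of the dipole would be quenched. The forecaster concluded that the change from alkyne to alkene would release further energy.

Now for the saddle point itself. Unless something else is named, an energy here is an electronic energy at ωB97M-V/def2-TZVP on geometries from B3LYP-D3(BJ)/def2-SVP in the gas phase and a barrier is counted from the separated molecules. The calculation gives a barrier of 11.0 kcal/mol at ωB97M-V/def2-TZVP//B3LYP-D3(BJ)/def2-SVP in the gas phase, in electronic energy, above the separated molecules. The blind forecast of 15.0 kcal/mol for the barrier in electronic energy above the separated molecules at ωB97M-V/def2-TZVP//B3LYP-D3(BJ)/def2-SVP in the gas phase was 4.0 kcal/mol too high.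

That is the bare electronic energy, and each further kind of energy has its own value. Zero-point energy brings a barrier of 11.6 kcal/mol at ωB97M-V/def2-TZVP//B3LYP-D3(BJ)/def2-SVP in the gas phase, in electronic energy with zero-point energy, above the separated molecules. Enthalpy comes out as a barrier of 11.3 kcal/mol at ωB97M-V/def2-TZVP//B3LYP-D3(BJ)/def2-SVP in the gas phase, in enthalpy, above the separated molecules.

What governs the rate is the full thermodynamic cost of carrying the starting molecules to the saddle point at a given temperature. The computed value is a barrier of 25.2 kcal/mol at ωB97M-V/def2-TZVP//B3LYP-D3(BJ)/def2-SVP in the gas phase, in free energy (harmonic, 1 atm), above the separated molecules. The treatment of the low modes comes next, giving a barrier of 26.1 kcal/mol at ωB97M-V/def2-TZVP//B3LYP-D3(BJ)/def2-SVP in the gas phase, in free energy (low modes after Grimme, 1 atm), above the separated molecules. The standard state is the remaining choice, which brings a barrier of 23.3 kcal/mol at ωB97M-V/def2-TZVP//B3LYP-D3(BJ)/def2-SVP in the gas phase, in free energy (harmonic, 1 M), above the separated molecules and also a barrier of 24.2 kcal/mol at ωB97M-V/def2-TZVP//B3LYP-D3(BJ)/def2-SVP in the gas phase, in free energy (low modes after Grimme, 1 M), above the separated molecules.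

Finally, consider where the step leads. The geometry level gives a -48.4 kcal/mol reaction energy at B3LYP-D3(BJ)/def2-SVP in the gas phase, in electronic energy, between the minima at the two ends of the path. The path ends with a -49.9 kcal/mol reaction energy at ωB97M-V/def2-TZVP//B3LYP-D3(BJ)/def2-SVP in the gas phase, in electronic energy, between the minima at the two ends of the path. The relaxed molecules show a -61.3 kcal/mol reaction energy at ωB97M-V/def2-TZVP//B3LYP-D3(BJ)/def2-SVP in the gas phase, in electronic energy, between the separate, relaxed molecules of the two sides. The blind forecast of -45.0 kcal/mol for the reaction energy in electronic energy between the separate, relaxed molecules of the two sides at ωB97M-V/def2-TZVP//B3LYP-D3(BJ)/def2-SVP in the gas phase was 16.3 kcal/mol too high.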